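Two neutral molecules take part in this step, an alcohol with a difluoromethyl group on its carbinol carbon and an imine with a methyl group at each end of its double bond: `FC(F)[CH2:4][OH:1].C/[CH:9]=[N:8]/C>>FC(F)[CH:4]=[O:1].C[CH2:9][NH:8]C`. The step drawn here, read from left to right, is an uncatalysed transfer of two hydrogens from an alcohol to an imine. In the alcohol `[OH:1][CH2:4]C(F)F`, C4 carries the oxygen O1, the hydrogen H4, a second hydrogen that stays in place, and the difluoromethyl group, while O1 carries H1. In the imine `C/[CH:9]=[N:8]/C`, C9 and N8 share the double bond; C9 carries a methyl group and one hydrogen, and N8 carries a methyl group and no hydrogen. The atoms at which the heavy-atom bonding changes are therefore C4 and O1 in the alcohol and C9 and N8 in the imine. Both hydrogens that move start on the alcohol, H4 on carbon and H1 on oxygen. H4-C4 breaks and H4-C9 forms, so H4 passes from carbon to carbon. O1-H1 breaks and H1-N8 forms, so H1 passes from oxygen to nitrogen. C4-O1 rises to a double bond, and C9-N8 drops to a single bond. The difluoromethyl group stays on C4, and the methyl groups stay on C9 and N8. The products are the aldehyde `[O:1]=[CH:4]C(F)F`, whose C4 now bears one hydrogen, and the secondary amine `C[CH2:9][NH:8]C`, whose C9 now bears two hydrogens as part of an ethyl group and whose N8 now bears the former H1.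

Electronic energies in the gas phase, barriers from the separated molecules; both levels on geometries from B3LYP-D3(BJ)/def2-SVP. The barrier of this step: 17.1 kcal/mol at B3LYP-D3(BJ)/def2-SVP; 23.0 kcal/mol at B3LYP-D3(BJ)/def2-TZVP; the move, +5.9 kcal/mol. In its class, 92 steps computed alike, the same change comes to +5.8 kcal/mol in the median and to between +5.0 kcal/mol and +6.7 kcal/mol in eight of ten: this step lies inside that span. For a next step of this class computed alike: add the class's median to the barrier at B3LYP-D3(BJ)/def2-SVP and allow for 0.9 kcal/mol: in eight of ten or more of these steps the sum lay that near the barrier at B3LYP-D3(BJ)/def2-TZVP. On this step itself 17.1 kcal/mol with the median added gives 22.9 kcal/mol, 0.1 kcal/mol from the 23.0 kcal/mol at B3LYP-D3(BJ)/def2-TZVP: within that allowance; without the median added the miss is 5.9 kcal/mol; this step is itself among the 92 steps counted.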